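In `c1ccc([C:9]#[N+:1][S-:8])cc1` a phenyl ring sits on C9, and C9 is joined through N1 to S8; S8 bears the formal negative charge and N1 the formal positive one. In `COC(=O)C[C:3]#[CH:7]` a triple bond joins C3 and C7. C7 carries a hydrogen, and C3 carries a methylene group attached to the methyl ester group. The product is `COC(=O)C[c:3]1[c:9](-c2ccccc2)[n:1][s:8][cH:7]1`. It holds a five-membered ring. The two bonds that form are C9-C3 and S8-C7, and in the product the phenyl ring stands on C9 and the methylene group on C3.

The step drawn here, read from left to right, is a 1,3-dipolar cycloaddition of a nitrile sulfide to an alkyne.

The forecaster reasoned that the phenyl ring would stabilise the dipole somewhat and slightly raise the barrier. The ester group was expected to act only as a weak inductive acceptor across the methylene group. The forecaster thought the dipole unstable, with a weak nitrogen-sulfur bond. The forecaster judged alkynes good partners for such a dipole. For the overall change, the forecaster reasoned that a high-energy dipole and a carbon-carbon triple bond would give way to an aromatic ring with two new sigma bonds. The instability of the dipole should add to the driving force, and the forecaster expected an exothermic step.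

The setting, unless another is named: electronic energy, ωB97M-V/def2-TZVP//B3LYP-D3(BJ)/def2-SVP, the gas phase, with a barrier measured from the separated molecules. For the saddle point the calculation finds a 10.3 kcal/mol barrier above the separated molecules, in electronic energy at ωB97M-V/def2-TZVP//B3LYP-D3(BJ)/def2-SVP in the gas phase. The blind forecast of 14.0 kcal/mol for the barrier in electronic energy above the separated molecules at ωB97M-V/def2-TZVP//B3LYP-D3(BJ)/def2-SVP in the gas phase turned out 3.7 kcal/mol too high.

That figure is only the first of several for one and the same saddle point. Zero-point energy is the vibrational energy that a molecule keeps even at its lowest level. Including this term gives an 11.1 kcal/mol barrier above the separated molecules, in electronic energy with zero-point energy at ωB97M-V/def2-TZVP//B3LYP-D3(BJ)/def2-SVP in the gas phase. The next kind of energy brings a 10.7 kcal/mol barrier above the separated molecules, in enthalpy at ωB97M-V/def2-TZVP//B3LYP-D3(BJ)/def2-SVP in the gas phase. The free energy then brings a 24.3 kcal/mol barrier above the separated molecules, in free energy (harmonic, 1 atm) at ωB97M-V/def2-TZVP//B3LYP-D3(BJ)/def2-SVP in the gas phase. A different treatment of the low modes gives a 25.0 kcal/mol barrier above the separated molecules, in free energy (low modes after Grimme, 1 atm) at ωB97M-V/def2-TZVP//B3LYP-D3(BJ)/def2-SVP in the gas phase. The other standard state gives a 22.4 kcal/mol barrier above the separated molecules, in free energy (harmonic, 1 M) at ωB97M-V/def2-TZVP//B3LYP-D3(BJ)/def2-SVP in the gas phase. Both changes at once give a 23.1 kcal/mol barrier above the separated molecules, in free energy (low modes after Grimme, 1 M) at ωB97M-V/def2-TZVP//B3LYP-D3(BJ)/def2-SVP in the gas phase.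

The step leads on to the product. The path ends with a -78.7 kcal/mol reaction energy between the minima at the two ends of the path, in electronic energy at ωB97M-V/def2-TZVP//B3LYP-D3(BJ)/def2-SVP in the gas phase. The same minima show a -70.1 kcal/mol reaction energy between the minima at the two ends of the path, in electronic energy at B3LYP-D3(BJ)/def2-SVP in the gas phase. The calculation adds a -87.0 kcal/mol reaction energy between the separate, relaxed molecules of the two sides, in electronic energy at ωB97M-V/def2-TZVP//B3LYP-D3(BJ)/def2-SVP in the gas phase. The blind forecast of -65.0 kcal/mol for the reaction energy in electronic energy between the separate, relaxed molecules of the two sides at ωB97M-V/def2-TZVP//B3LYP-D3(BJ)/def2-SVP in the gas phase turned out 22.0 kcal/mol too high.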